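The bonds to be made and broken in `C[Si:5](C)(C)[C:4](c1ccc(C#N)cc1)=[O:8]>>C[Si:5](C)(C)[O:8][C:4]c1ccc(C#N)cc1` are two: Si5-O8 forms and Si5-C4 breaks. The reactant is a carbonyl compound whose carbonyl carbon, C4, is double-bonded to O8 and carries two further groups. One is the silicon atom Si5, which bears three methyl groups and has C4 as its fourth carbon neighbour. The other is a benzene ring, attached to C4 through one ring carbon, with a cyano group at the position para to that carbon and hydrogen on the remaining four ring positions. O8 has C4 as its sole neighbour in the reactant. C4 and O8 are directly bonded, so silicon travels between two adjacent atoms, and the reaction is a shift within a single molecule, with one reactant and one product drawn. In the product, C4-O8 drops to a single bond, and O8 stands between C4 and Si5. C4 now has two neighbours, O8 and the benzene ring, and carries no hydrogen: it is drawn as a carbene carbon.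

We have computed 48 reactions of this reaction's class ourselves and counted them into a card (the numbers of one class's reactions, counted together); as drawn, each of them is a 1,2-shift of silicon from carbon to oxygen in an acylsilane; they all start from an acylsilane with three hydrogens or three methyl groups on silicon, or an acetylsilane with two hydrogens and a carbon group on silicon. Electronic energies throughout, at ωB97M-V/def2-TZVP//B3LYP-D3(BJ)/def2-SVP in the gas phase; barriers are measured from the minimum at the reactant end of the path. With 29.3 kcal/mol as their median, eight of ten of the card's barriers fall between 27.7 kcal/mol and 30.5 kcal/mol. How far the median of the others carries as an estimate, the members show: left out in turn and given it, they are missed by 0.9 kcal/mol on the mean; for 85% of them it lies within two kcal/mol. The estimate for this reaction is 29.3 kcal/mol: the median of the members beside it. This reaction's barrier from the calculation itself is 29.3 kcal/mol. Held against the range that eight in ten of the card's barriers fill, this barrier lies inside it. The estimate came out exactly right, to the tenth; the card's mean error is 0.9 kcal/mol. At the saddle point, for Si5-O8 the card's middle eight tenths run from 1.81 Å to 1.89 Å, the card's estimate is 1.84 Å, the calculated length 1.89 Å; for Si5-C4 the card's middle eight tenths run from 2.04 Å to 2.09 Å, the card's estimate is 2.06 Å, the calculated length 2.05 Å.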